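Let us put the two partners on the board. In `Fc1ccc(/[CH:5]=[S+:7]/[O-:3])cc1` a fluorophenyl group and a hydrogen sit on C5, C5 is double-bonded to S7, and S7 carries O3. S7 bears the formal positive charge and O3 the formal negative one. In `C[C:4]#[C:8]Br` a methyl group sits on C4 and a bromine on C8, with a triple bond between the two carbons.

We have two ends on each partner, C5 and O3 on one and C4 and C8 on the other, so a ring can close in two ways. The path named bromo-bearing carbon at oxygen forms C5-C4 and O3-C8. Written out, it reads `Fc1ccc(/[CH:5]=[S+:7]/[O-:3])cc1.C[C:4]#[C:8]Br>>C[C:4]1=[C:8](Br)[O:3][S:7][C@H:5]1c1ccc(F)cc1`. The path named bromo-bearing carbon at carbon forms C5-C8 and O3-C4. Written out, it reads `Fc1ccc(/[CH:5]=[S+:7]/[O-:3])cc1.C[C:4]#[C:8]Br>>C[C:4]1=[C:8](Br)[C@H:5](c2ccc(F)cc2)[S:7][O:3]1`. In both, C5-S7 drops to a single bond and C4-C8 drops to a double bond, and the product is a ring of five atoms holding C5, S7, O3, C4 and C8.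

The forecaster reasoned that O3 would be the nucleophilic end and C5 the electrophilic end. It thought that the fluorophenyl group would stabilise positive character at C5. The forecaster reasoned that the bromine lone pairs would enrich C4 and would help C8 tolerate a nucleophile. It concluded that the matched pairing would join O3 to C8 and C5 to C4. The forecaster expected that bromine brought up against the aryl-bearing C5 would be the worst contact, whereas bromine beside O3 would be a mild one. The forecaster expected that the bromo-bearing carbon at oxygen path would have the lower barrier, and that a definite gap would separate the two.

Before any energy goes on the board, we fix our convention: energies are given in electronic energy at ωB97M-V/def2-TZVP//B3LYP-D3(BJ)/def2-SVP in the gas phase, unless something else is named, and a barrier is counted from the separated molecules. The blind forecast that the bromo-bearing carbon at oxygen path would have the lower barrier does not hold: the barrier in electronic energy above the separated molecules at ωB97M-V/def2-TZVP//B3LYP-D3(BJ)/def2-SVP in the gas phase on the bromo-bearing carbon at carbon path, 17.6 kcal/mol, is lower than that on the bromo-bearing carbon at oxygen path, 20.8 kcal/mol. The blind forecast of 3.0 kcal/mol for the gap by which the bromo-bearing carbon at oxygen path would lie below the other, both barriers taken in electronic energy above the separated molecules at ωB97M-V/def2-TZVP//B3LYP-D3(BJ)/def2-SVP in the gas phase, came out 6.2 kcal/mol too large.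

Next we walk to each saddle point, and here by bond order is meant the Wiberg bond order in the IAO basis, at B3LYP-D3(BJ)/def2-SVP. At each saddle point the reacting atoms form a ring of five atoms. We start with the pair C5-C4 and O3-C8. The optimised structure has 2.31 Å for C5-C4 and 2.13 Å for O3-C8 at the transition state of the bromo-bearing carbon at oxygen path. At the transition state of the bromo-bearing carbon at oxygen path, C5-C4 and O3-C8 are about equally far along, and we note a synchronicity of 0.95 at the transition state of the bromo-bearing carbon at oxygen path. The two forming bonds have made 28% of their change in bond order on average at the transition state of the bromo-bearing carbon at oxygen path.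

Now we draw the pair C5-C8 and O3-C4. Here we read 2.27 Å for C5-C8 and 2.19 Å for O3-C4 at the transition state of the bromo-bearing carbon at carbon path, along with a synchronicity of 0.90 at the transition state of the bromo-bearing carbon at carbon path. The two forming bonds have made 27% of their change in bond order on average at the transition state of the bromo-bearing carbon at carbon path.

With both saddle points drawn, we return to the barriers: the bromo-bearing carbon at carbon path is favoured over the bromo-bearing carbon at oxygen path, of the paths computed. The barrier in electronic energy above the separated molecules at ωB97M-V/def2-TZVP//B3LYP-D3(BJ)/def2-SVP in the gas phase of the bromo-bearing carbon at carbon path lies 3.2 kcal/mol below that of the bromo-bearing carbon at oxygen path.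

What sets the two transition states apart? We take their position on the path: the transition state is early in both paths. Then we ask how far the new bonds have come: the mean share of their change in bond order that the two forming bonds have made at the transition state of the bromo-bearing carbon at oxygen path, 28%, and that at the transition state of the bromo-bearing carbon at carbon path, 27%, are about the same. On the product side, the reaction energy in electronic energy between the separate, relaxed molecules of the two sides at ωB97M-V/def2-TZVP//B3LYP-D3(BJ)/def2-SVP in the gas phase on the bromo-bearing carbon at carbon path, -58.3 kcal/mol, is lower than that on the bromo-bearing carbon at oxygen path, -55.1 kcal/mol. Finally, for the energies from the optimisation itself, the barrier in electronic energy above the separated molecules at B3LYP-D3(BJ)/def2-SVP in the gas phase on the bromo-bearing carbon at oxygen path, 11.6 kcal/mol, is higher than that on the bromo-bearing carbon at carbon path, 8.2 kcal/mol.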